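In `N#CC[N:4]=[N+:9]=[N-:6].COC(OC)[C:3]#[CH:8]>>COC(OC)[c:3]1[n:6][n:9][n:4](CC#N)[cH:8]1`, the azide nitrogen N4 carries a cyanomethyl group, and the alkyne carbon C3 carries the acetal carbon with its two methoxy groups, whereas C8 carries only hydrogen. As drawn, from left to right, this step is a 1,3-dipolar cycloaddition of an azide to an alkyne. Two bonds form, N4-C8 and N6-C3, so N4, N9, N6, C3 and C8 close into a five-membered ring. The forecaster judged both partners to be only mildly activated. It reasoned that neither group should move the frontier orbital gap away from that of an unactivated pair. The forecaster argued that distorting the linear azide and the linear alkyne should govern the barrier, and that this cost should be insensitive to such small substituents. The forecaster expected a release of energy, since two pi bonds should be traded for two new sigma bonds and a triazole ring should be created.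

Unless something else is named, barriers are counted from the separated molecules and given in electronic energy, in the gas phase, at ωB97M-V/def2-TZVP//B3LYP-D3(BJ)/def2-SVP. The calculation gives an 18.2 kcal/mol barrier at ωB97M-V/def2-TZVP//B3LYP-D3(BJ)/def2-SVP in the gas phase, in electronic energy, above the separated molecules. The blind forecast of 25.5 kcal/mol for the barrier in electronic energy above the separated molecules at ωB97M-V/def2-TZVP//B3LYP-D3(BJ)/def2-SVP in the gas phase lies 7.3 kcal/mol over the calculated value. This electronic barrier is one kind of energy among several for the same saddle point. Zero-point energy is the vibrational energy that a molecule keeps even at absolute zero. With that term included comes an 18.9 kcal/mol barrier at ωB97M-V/def2-TZVP//B3LYP-D3(BJ)/def2-SVP in the gas phase, in electronic energy with zero-point energy, above the separated molecules. Enthalpy brings an 18.6 kcal/mol barrier at ωB97M-V/def2-TZVP//B3LYP-D3(BJ)/def2-SVP in the gas phase, in enthalpy, above the separated molecules. The next kind is free energy, with a 30.6 kcal/mol barrier at ωB97M-V/def2-TZVP//B3LYP-D3(BJ)/def2-SVP in the gas phase, in free energy (harmonic, 1 atm), above the separated molecules. A separate treatment of the soft vibrations gives a 32.0 kcal/mol barrier at ωB97M-V/def2-TZVP//B3LYP-D3(BJ)/def2-SVP in the gas phase, in free energy (low modes after Grimme, 1 atm), above the separated molecules. The other standard state gives a 28.8 kcal/mol barrier at ωB97M-V/def2-TZVP//B3LYP-D3(BJ)/def2-SVP in the gas phase, in free energy (harmonic, 1 M), above the separated molecules, and alongside it stands a 30.1 kcal/mol barrier at ωB97M-V/def2-TZVP//B3LYP-D3(BJ)/def2-SVP in the gas phase, in free energy (low modes after Grimme, 1 M), above the separated molecules.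

The count can also begin at the complex that the two partners form. That starting point carries a 24.7 kcal/mol barrier at ωB97M-V/def2-TZVP//B3LYP-D3(BJ)/def2-SVP in the gas phase, in electronic energy, above the complex of the two partners. Its free-energy counterpart is a 25.3 kcal/mol barrier at ωB97M-V/def2-TZVP//B3LYP-D3(BJ)/def2-SVP in the gas phase, in free energy (harmonic, 1 M), above the complex of the two partners. Counted from the complex of the two partners the barrier in electronic energy at B3LYP-D3(BJ)/def2-SVP in the gas phase is 9.5 kcal/mol higher than counted from the separated molecules. One caution: in a basis of this size each partner borrows the other's basis functions once the two are close, which lowers the complex and the transition state by a few kcal/mol against the separated molecules (basis-set superposition).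

The path ends at `COC(OC)[c:3]1[cH:8][n:4](CC#N)[n:9][n:6]1`, in which N4 bears the cyanomethyl group. Turning to the end of the path, the blind forecast of -61.0 kcal/mol for the reaction energy in electronic energy between the separate, relaxed molecules of the two sides at ωB97M-V/def2-TZVP//B3LYP-D3(BJ)/def2-SVP in the gas phase lies 15.9 kcal/mol over the calculated value. The step has a reaction energy of -76.9 kcal/mol at ωB97M-V/def2-TZVP//B3LYP-D3(BJ)/def2-SVP in the gas phase, in electronic energy, between the separate, relaxed molecules of the two sides. The path has a reaction energy of -70.4 kcal/mol at ωB97M-V/def2-TZVP//B3LYP-D3(BJ)/def2-SVP in the gas phase, in electronic energy, between the minima at the two ends of the path. The same path has a reaction energy of -68.2 kcal/mol at B3LYP-D3(BJ)/def2-SVP in the gas phase, in electronic energy, between the minima at the two ends of the path.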